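`C=[C:6]1O[CH:1]=[C:9](N)[N:4]1N`

A: Begin with the bonds. C6-C1 forms and N4-C6 breaks. The starting molecule is `C=[C:6]1O[CH:1]=[C:9](N)[N:4]1N`, and the target is `C=[C:6]1O[C@@H:1]1/[C:9](N)=[N:4]/N`.

B: Let me read the reactant as drawn. A five-membered ring holds C6, an oxygen, C1, C9 and N4. C6 carries a methylene group outside the ring, C9 an amino group, N4 a second amino group.

A: Yes. In the product C6, the oxygen and C1 make a three-membered ring. C9 hangs on C1 as a side chain, and N4 is joined to C9 alone among the ring carbons of the reactant.

B: And the bonds between them?

A: As drawn, C9-C1 drops to a single bond, and N4-C9 rises to a double bond. The reacting atoms C6, C1, C9 and N4 form a ring of four atoms at the transition state.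

B: Then my questions. Where on the path does the transition state lie? How high is it? And where do C6-C1 and N4-C6 stand at points on either side of it?

A: Two conventions are needed for that. For the energies, energies are given in electronic energy at B3LYP-D3(BJ)/def2-SVP in the gas phase, unless something else is named, and a barrier is counted from the minimum at the reactant end of the path. For the bonds, by bond order is meant the Wiberg bond order in the IAO basis.

B: Fine. Take me to a point on the reactant side of the top, and look at the two distances from C6 to its partners.

A: There, 52% into the stretch of the path in which the bonds change, the electronic energy at B3LYP-D3(BJ)/def2-SVP in the gas phase stands at 66.8 kcal/mol above the minimum at the reactant end of the path; C6-C1 is 1.87 Å long (bond order 0.31), N4-C6 is 1.91 Å long (0.54).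

B: Does either bond have a marker at that place?

A: In the calculation, N4-C6 reaches half of its change at 52% of the stretch of the path in which the bonds change.

B: And the other one?

A: For the new bond, C6-C1 reaches half of its change at 62% of that stretch.

B: Now the top itself. Where is it?

A: According to the computed path, the transition state lies at 62% of that stretch.

B: How does that place rate in terms of bond change?

A: Judged by how far the bond changes have come, the transition state is central.

B: Is there any resting place along the way, or is it one continuous passage?

A: The path runs in one stage.

B: The height, then.

A: The path's own level yields a barrier in electronic energy above the minimum at the reactant end of the path at B3LYP-D3(BJ)/def2-SVP in the gas phase that comes to 70.1 kcal/mol.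

B: Was the energy checked on the same geometries with a second functional?

A: It was, and that gives a barrier in electronic energy above the minimum at the reactant end of the path at ωB97M-V/def2-TZVP//B3LYP-D3(BJ)/def2-SVP in the gas phase that comes to 69.5 kcal/mol.

B: Last, a point on the product side of the top. I want the same two distances from C6 again, and the energy with them.

A: On that side, 73% into the stretch of the path in which the bonds change, the electronic energy at B3LYP-D3(BJ)/def2-SVP in the gas phase stands at 66.9 kcal/mol above the minimum at the reactant end of the path; C6-C1 is 1.65 Å long (bond order 0.72), N4-C6 is 2.04 Å long (0.28).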